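Student: How high is the barrier when `CC1=[NH+]C[N-]O1` closes to `CC12NCN1O2`, and what does the transition state look like?

Tutor: Let us begin where a forecaster began who saw only the drawn structures. The forecaster thought at once of a ring closure that would cancel two formal charges. As drawn, the reactant `C[C:8]1=[NH+:5]C[N-:2][O:9]1` is a ring of five atoms. N5 carries the positive formal charge and is doubly bonded to C8. N2 carries the negative formal charge and is bonded to O9, which in turn is bonded to C8. In the product `C[C:8]12[N:2](C[NH:5]1)[O:9]2` the bond C8-N2 forms, and C8-N5 drops to a single bond. C8 then bears the methyl group, N2, N5 and O9, and no formal charge is left.

The forecaster reasoned that N2 would attack C8 across the ring. It reasoned that the attraction between the two charged ends should be strong and that no bond would have to break. The forecaster argued that the two atoms should already sit close across the ring, so the approach would ask only for puckering of the ring and pyramidalization at C8. Against this, the forecaster thought that the small rings of the bicyclic product would cost energy and should push the saddle point up. Weighing the two, the forecaster expected a barrier below those of ordinary neutral ring closures, yet one that would still count. For the transition state, the forecaster pictured a central position along the path, and it expected the new bond to be shortened there but still stretched beyond its final length.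

Now to the calculation, and geometry comes before energy. The reacting atoms C8, N2 and O9 form a ring of three atoms at the saddle point, and the path runs in one stage. The optimised saddle point has a C8-N2 distance of 1.95 Å at the transition state, against a C8-N2 distance of 1.45 Å at the product end of the path. On that length, the blind forecast of 1.90 Å for C8-N2 at the transition state was 0.05 Å too short, which counts as a hit.

Next, how far along are the bonds? A word on definitions: the bond orders are of Wiberg's kind, in the IAO basis and the charges are IAO charges, at B3LYP-D3(BJ)/def2-SVP. The analysis finds a C8-N2 bond order of 0.38 at the transition state, beside a C8-N5 bond order of 1.24 and a C8-O9 bond order of 1.18. Set on a scale between the two ends of the path, C8-N2 stands at 27% of its change in bond order. The blind forecast that the transition state would be central does not hold: the saddle point is early.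

The charges can be read in pairs. N2 carries -0.41 e on N2 at the reactant end of the path and -0.33 e on N2 at the transition state. C8 carries 0.37 e on C8 at the reactant end of the path and 0.45 e on C8 at the transition state.

That leaves the energies, and they need a convention: barriers are counted from the minimum at the reactant end of the path; unless something else is named they are given in electronic energy, in the gas phase, at M06-2X/def2-TZVP//B3LYP-D3(BJ)/def2-SVP. Between its two ends the step has a -9.0 kcal/mol reaction energy in electronic energy between the minima at the two ends of the path at M06-2X/def2-TZVP//B3LYP-D3(BJ)/def2-SVP in the gas phase. For the climb to the saddle point, two other functionals come along for comparison. One gives a barrier in electronic energy above the minimum at the reactant end of the path at B3LYP-D3(BJ)/def2-SVP in the gas phase that comes to 21.1 kcal/mol. Another gives a barrier in electronic energy above the minimum at the reactant end of the path at ωB97M-V/def2-TZVP//B3LYP-D3(BJ)/def2-SVP in the gas phase that comes to 19.2 kcal/mol. The answer to your question is a barrier in electronic energy above the minimum at the reactant end of the path at M06-2X/def2-TZVP//B3LYP-D3(BJ)/def2-SVP in the gas phase that comes to 20.6 kcal/mol. Against this number, the blind forecast of 12.0 kcal/mol for the barrier in electronic energy above the minimum at the reactant end of the path at M06-2X/def2-TZVP//B3LYP-D3(BJ)/def2-SVP in the gas phase was 8.6 kcal/mol too low.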